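Which bonds have to be made and broken between the labelled atoms in `CC(=O)[N-:1]/[N+:9](C)=[N:7]/C.C1CC1[CH:8]=[CH2:2]>>CC(=O)[N:1]1[N:9](C)[N:7](C)[CH2:2][C@@H:8]1C1CC1`? As drawn, from left to right, this step is a 1,3-dipolar cycloaddition of an azimine to an alkene. Two bonds form, N7-C2 and N1-C8. Nothing is cut outright: C2-C8 drops to a single bond, and N7-N9 drops to a single bond. One molecule is the azimine, an open chain of three nitrogens. N1 carries an acetyl group and a formal negative charge, N9 in the middle carries a methyl group and a formal positive charge, and N7 carries a methyl group. The other molecule is an alkene: C2 is its methylene end, and C8 carries one hydrogen and a cyclopropyl group. The product is a neutral five-membered ring holding all five labelled atoms. In it, C8 is a stereocentre, drawn with one configuration, bonded to N1, C2, hydrogen and the cyclopropyl group. C2 is a methylene group bonded to N7 and C8. Each barrier stands above the separated molecules; nothing was optimised in a solvent model: the gas-phase geometries are kept, and the energy in such a model is computed on them as they are; barriers are told in electronic energy, at B3LYP-D3(BJ)/def2-SVP. This step's barrier stands at 5.4 kcal/mol in the gas phase and at 8.6 kcal/mol in a conductor-like polarizable continuum model of acetonitrile: the change of medium shifts the barrier by +3.2 kcal/mol. Among the steps counted for the class, 203 in all, the median of the shifts is +4.1 kcal/mol, and +1.7 kcal/mol to +6.3 kcal/mol is the span of eight in ten; this step is one of the counted; it lies within that span. For a further step that belongs to this class, add 4.1 kcal/mol to its barrier in the gas phase to estimate the one in the conductor-like model of acetonitrile, the margin being 2.4 kcal/mol (so far does the span reach from its median); such a margin leaves the continuum model's own error aside; the margin of this class is larger than half of its median shift (2.4 kcal/mol against 4.1 kcal/mol): in eight of ten counted steps the barrier shifts the same way, by +1.7 kcal/mol at one end and +6.3 kcal/mol at the other. Worked through for this step, 5.4 kcal/mol plus 4.1 kcal/mol equals 9.5 kcal/mol; computed in the conductor-like model of acetonitrile, the barrier is 8.6 kcal/mol; the gap, 0.9 kcal/mol, lies inside the margin; the barrier in the gas phase, left as it is, lies 3.2 kcal/mol from the value computed in the conductor-like model of acetonitrile. On the same geometries the more reliable ωB97M-V/def2-TZVP gives this step a gas-phase barrier of 12.8 kcal/mol.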